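The question is which bonds change in the step `C[N+:1]([CH-:4][C:7](C1CCCC1)=[CH2:3])=[CH2:6]>>C[N:1]1[CH:4]=[C:7](C2CCCC2)[CH2:3][CH2:6]1`, what sits at its reacting atoms, and what barrier the calculation assigns to it.

As drawn, from left to right, this step is a 1,5-electrocyclisation of a C-vinyl azomethine ylide.

The bond to be made is C6-C3, a new carbon-carbon single bond between the two methylene ends of the reactant. As drawn, the reactant has no bond that breaks outright, and three bonds change their order: N1-C6 drops to a single bond, C7-C3 drops to a single bond, and C4-C7 rises to a double bond.

The reactant is an open chain in its reacting part, running C6, N1, C4, C7, C3. N1 carries the formal positive charge and a methyl group, and it is doubly bonded to C6. C4, singly bonded to N1, carries the formal negative charge and one hydrogen. C7 carries a cyclopentyl group and no hydrogen, and it is doubly bonded to C3. C6 and C3 each carry two hydrogens and nothing else. The methyl group and the cyclopentyl group are the only substituents on the reacting chain, and neither takes part in any of the bond changes.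

The product is a neutral five-membered ring of N1, C4, C7, C3 and C6, closed by C6-C3. Its nitrogen keeps the methyl group with no formal charge, its C4-C7 double bond carries the cyclopentyl group at C7, and C3 and C6 are now adjacent ring methylene groups.

Gas phase, electronic energies, barriers from the reactant at its lowest located minimum; the geometries come from B3LYP-D3(BJ)/def2-SVP.

Between M06-2X/def2-TZVP and ωB97M-V/def2-TZVP this step's barrier moves by -1.5 kcal/mol: from 10.6 kcal/mol to 9.1 kcal/mol.

In its class, 93 steps computed alike, the same change comes to -1.6 kcal/mol in the median and to between -2.4 kcal/mol and -1.4 kcal/mol in eight of ten: this step lies inside that span.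

What to allow for on a next step of this class computed alike: 0.8 kcal/mol around the barrier at M06-2X/def2-TZVP with the class's median added, as in eight of ten or more of these steps.

On this step itself 10.6 kcal/mol with the median added gives 9.0 kcal/mol, 0.1 kcal/mol from the 9.1 kcal/mol at ωB97M-V/def2-TZVP: within that allowance; without the median added the miss is 1.5 kcal/mol; this step is itself among the 93 steps counted.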